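`Cl/[CH:5]=[CH:9]/[CH:4]=[O:2].CO[C:1]1=[CH:7]CCCC1`

Two new bonds have to be made, C5-C7 and O2-C1, in this step: `Cl/[CH:5]=[CH:9]/[CH:4]=[O:2].CO[C:1]1=[CH:7]CCCC1>>CO[C@:1]12CCCC[C@H:7]1[C@H:5](Cl)[CH:9]=[CH:4][O:2]2`. No bond breaks outright as drawn. Three double bonds give way instead: C5-C9 drops to a single bond, C4-O2 drops to a single bond, and C7-C1 drops to a single bond. C9-C4, drawn single in the reactant, rises to a double bond. Reading the product: O2 is now bonded to C1, the carbon carrying the methoxy group, and C5 keeps its chlorine and is now bonded to C7. O2, C4, C9, C5, C7 and C1 make up a new six-membered ring, and it shares C7-C1 with the old carbon ring.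

The step drawn here, read from left to right, is a hetero-Diels-Alder reaction of a heterodiene with an alkene. The group on the reacting carbon of the ring sits under the diene's two inner atoms, and the ring that holds the reacting double bond points away from them.

At the saddle point the reacting atoms form a ring of six atoms, and the shape is exo. The saddle point and the minima on both sides were optimised at B3LYP-D3(BJ)/def2-SVP, and each other level in these notes is a single point on those geometries. What do I want to keep from this? How high is the barrier at each level, what does the reaction energy come to, and how far does each barrier sit from the one at the geometry's own level?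

What follows is electronic energy at B3LYP-D3(BJ)/def2-SVP in the gas phase, with each barrier counted from the separated molecules, wherever nothing else is named.

Start with the geometry's own level, where the calculation puts the step at an 11.1 kcal/mol barrier in electronic energy above the separated molecules at B3LYP-D3(BJ)/def2-SVP in the gas phase. For the whole step, the computed result is a reaction energy that comes to -34.7 kcal/mol in electronic energy between the separate, relaxed molecules of the two sides at B3LYP-D3(BJ)/def2-SVP in the gas phase.

Next in line is M06-2X/6-31G(d). The step now carries a 14.4 kcal/mol barrier in electronic energy above the separated molecules at M06-2X/6-31G(d)//B3LYP-D3(BJ)/def2-SVP in the gas phase. On the same geometries, the whole step has a reaction energy that comes to -41.8 kcal/mol in electronic energy between the separate, relaxed molecules of the two sides at M06-2X/6-31G(d)//B3LYP-D3(BJ)/def2-SVP in the gas phase. Set against B3LYP-D3(BJ)/def2-SVP, M06-2X/6-31G(d)//B3LYP-D3(BJ)/def2-SVP raises the barrier, counted from the separated molecules, by 3.3 kcal/mol; both barriers are in electronic energy in the gas phase.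

Then PBE0-D3(BJ)/def2-SVP. Here the step carries a 9.3 kcal/mol barrier in electronic energy above the separated molecules at PBE0-D3(BJ)/def2-SVP//B3LYP-D3(BJ)/def2-SVP in the gas phase. The whole step comes to a reaction energy that comes to -42.4 kcal/mol in electronic energy between the separate, relaxed molecules of the two sides at PBE0-D3(BJ)/def2-SVP//B3LYP-D3(BJ)/def2-SVP in the gas phase. Set against B3LYP-D3(BJ)/def2-SVP, PBE0-D3(BJ)/def2-SVP//B3LYP-D3(BJ)/def2-SVP lowers the barrier, counted from the separated molecules, by 1.8 kcal/mol; both barriers are in electronic energy in the gas phase. Outside that comparison, ωB97M-V/def2-TZVP, which benchmarks usually find more accurate, gives this step a barrier of 18.3 kcal/mol and a reaction energy of -35.7 kcal/mol on the same geometries.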